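Which bonds change in `COC(=O)[C:9]1=[C:8](c2cccc(F)c2)[N:6](C)[C:5](=[O:3])[C:2]1=[O:4]>>COC(=O)[C:9](/[C:8](c1cccc(F)c1)=[N:6]/C)=[C:2]=[O:4].[C-:5]#[O+:3]`, and how high is the barrier of this step?

Two bonds have to break, N6-C5 and C5-C2, and no bond forms between atoms that were apart. Both of these bonds end at C5. This one carbon therefore leaves the ring with its oxygen O3, and the fragment that departs is carbon monoxide, `[C-]#[O+]`.

The reactant `COC(=O)[C:9]1=[C:8](c2cccc(F)c2)[N:6](C)[C:5](=[O:3])[C:2]1=[O:4]` is built on a five-membered ring of C2, C5, N6, C8 and C9. C2 and C5 are neighbouring carbonyl carbons, C2 bearing O4 and C5 bearing O3. N6 carries a methyl group, C8 carries a phenyl ring with fluorine in the meta position, and C9 carries the methyl ester group. C8 and C9 are joined by the one carbon-carbon double bond of the ring.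

Cutting N6-C5 and C5-C2 opens the ring and leaves N6 and C2 with one open valence each. What remains of the ring is a chain of four atoms: N6, C8, C9 and C2. Its bonds are then redrawn. N6-C8 rises to a double bond, and N6 becomes the nitrogen of an imine that still carries its methyl group. C9-C8 drops to a single bond. C2-C9 rises to a double bond, and C9, C2 and O4 then stand in a row as a ketene. C2-O4 is drawn double on both sides. In the departing fragment, C5-O3 rises to a triple bond, with a formal negative charge on C5 and a formal positive charge on O3. The open-chain product is `C/[N:6]=[C:8](/[C:9](=[C:2]=[O:4])C(=O)OC)c1cccc(F)c1`, with the aryl ring still on C8 and the ester group still on C9.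

Each number in a solvent rests on single points at the gas-phase geometries, in electronic energy at B3LYP-D3(BJ)/def2-SVP, and is set against the gas phase; the barrier is counted from the minimum at the reactant end of the path; up to 0.5 kcal/mol counts as about the same.

This loss of carbon monoxide has a barrier of 45.4 kcal/mol in the gas phase.

In the conductor-like model acetonitrile raises the barrier by 5.6 kcal/mol and toluene raises it by 3.1 kcal/mol.

In SMD acetonitrile raises the barrier by 7.2 kcal/mol and toluene raises it by 4.6 kcal/mol.

For acetonitrile SMD leaves the barrier 1.6 kcal/mol above the conductor-like model's, the larger of the two gaps between the models.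

Charges are IAO charges.

The seven labelled atoms are the ring atoms C2, C5, N6, C8 and C9 with the carbonyl oxygens O3 and O4, and at them N6-C5 and C5-C2 break, N6-C8 and C2-C9 rise to double bonds, C9-C8 drops to a single bond and C5-O3 rises to a triple bond.

At the transition state the labelled atoms bear 0.15 e less charge, signs aside, than at the reactant end of the path.

Of every 100 steps computed alike whose labelled atoms bear over 0.10 e less charge, signs aside, at the transition state, acetonitrile in the conductor-like model lowers the barrier in 31, leaves it about the same in 35 and raises it in 34: this step is one of the 34 with the higher barrier; in SMD acetonitrile raises this step's barrier.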